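How high is the barrier when a fluorinated ketene meets methoxyacetaldehyde to give a four-membered lactone, and how far does that number differ from one setting to another?

Let us read the drawing and leave the energies for later: `O=[C:6]=[CH:5]F.COC[CH:8]=[O:7]>>COC[C@@H:8]1[C@@H:5](F)[C:6](=O)[O:7]1`. In the ketene, C5 bears one fluorine and one hydrogen and is double-bonded to C6. C6 bears no hydrogen: its second double bond goes to the ketene oxygen, so C6 sits between two double bonds. In the aldehyde, C8 bears one hydrogen and is double-bonded to O7, and next to C8 stands a methylene carbon that carries the methoxy group. The fluorine therefore sits directly on C5, and the ether oxygen stands two bonds from C8.

Now look at the right-hand side. There C8 is joined to C5 and O7 is joined to C6, so C5, C6, O7 and C8 close on themselves. The ring of the product has four members: three carbons and one oxygen. The ketene oxygen stays on C6 as the carbonyl oxygen of the lactone, outside the ring, and O7 is the ring oxygen. Every atom of both partners ends up in the product, and none of the three structures carries a formal charge. The new bonds are C5-C8 and C6-O7, and both belong to the same step. What remains to ask is how high the saddle point of this step stands.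

No structure was relaxed in a solvent: each number there rests on single points at the gas-phase geometries and is set against the gas phase; energies are electronic, at B3LYP-D3(BJ)/def2-SVP, the barrier counted from the complex of the two partners; 0.5 kcal/mol or less counts as about the same. The calculation gives this ring closure a barrier of 14.8 kcal/mol in the gas phase. In the conductor-like model acetonitrile lowers the barrier by 1.4 kcal/mol and toluene lowers it by 0.7 kcal/mol. In SMD acetonitrile lowers the barrier by 2.2 kcal/mol and toluene lowers it by 1.2 kcal/mol. For acetonitrile SMD leaves the barrier 0.8 kcal/mol below the conductor-like model's, the larger of the two gaps between the models. The methoxymethyl group stays on C8 from aldehyde to lactone, and the fluorine stays on C5. Charges are IAO charges. The labelled atoms are C5, the ketene carbon with the fluorine, C6, the ketene carbon with the carbonyl oxygen, O7, the aldehyde oxygen, and C8, the aldehyde carbon; at them C5-C8 forms, C6-O7 forms, C5-C6 drops to a single bond and C8-O7 drops to a single bond. Signs aside, the labelled atoms bear about as much charge at the transition state as at the reactant end of the path. Take 100 steps computed alike whose labelled atoms bear about as much charge, signs aside, at the transition state: acetonitrile in the conductor-like model lowers the barrier in 54 of them, leaves it about the same in 33 and raises it in 13; this step is among the 54 with the lower barrier; in SMD acetonitrile lowers this step's barrier.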